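`C/[N:7]=[N+:5](\C)[N-:8]C1CC1.Cl[C:6]#[CH:1]`

Two bonds have to be made, N7-C1 and N8-C6, and none has to be broken outright, in the reaction `C/[N:7]=[N+:5](\C)[N-:8]C1CC1.Cl[C:6]#[CH:1]>>C[N:7]1[N:5](C)[N:8](C2CC2)[C:6](Cl)=[CH:1]1`. As drawn, from left to right, this step is a 1,3-dipolar cycloaddition of an azimine to an alkyne.

Start with the left side. The three nitrogens form a chain, N7, N5, N8. N7 carries a methyl group and is drawn double to N5. N5 carries the second methyl group and the formal plus charge. N8 carries the cyclopropyl ring and the formal minus charge. In the alkyne `[CH:1]#[C:6]Cl`, C6 carries the chlorine and C1 the hydrogen. So the two ends of the nitrogen chain go to the two alkyne carbons: N7 to C1, the carbon with the hydrogen, and N8 to C6, the carbon with the chlorine.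

The right side, `C[N:7]1[CH:1]=[C:6](Cl)[N:8](C2CC2)[N:5]1C`, is a five-membered ring that holds all three nitrogens and both alkyne carbons. In that ring N7-N5 drops to a single bond. C1-C6, a triple bond on the left, is drawn as a double bond on the right. The chlorine stays on C6, and the cyclopropyl ring stays on N8. N5 and N7 each keep their methyl group. That much is bookkeeping anyone can do from the drawing. The drawing says nothing on the height of the climb or on where its top lies.

Two conventions come in here. A word on terms: by bond order is meant the Wiberg bond order in the IAO basis. As for energies, barriers are counted from the complex of the two partners; unless something else is named they are given in electronic energy, in the gas phase, at B3LYP-D3(BJ)/def2-SVP.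

Look at the pairs N7 with C1 and N8 with C6. In the calculation, at 3% of the stretch of the path in which the bonds change the electronic energy at B3LYP-D3(BJ)/def2-SVP in the gas phase is 8.1 kcal/mol above the complex of the two partners, with N7-C1 at 2.49 Å (bond order 0.08), N8-C6 at 2.66 Å (0.05).

How high does the energy go? The calculation gives a barrier of 16.3 kcal/mol in electronic energy above the complex of the two partners at B3LYP-D3(BJ)/def2-SVP in the gas phase. Beside it stands a barrier of 19.0 kcal/mol in electronic energy above the complex of the two partners at ωB97M-V/def2-TZVP//B3LYP-D3(BJ)/def2-SVP in the gas phase.

Where does the transition state lie? The transition state lies at 38% of the stretch of the path in which the bonds change.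

And how far have the bond changes come there? Judged by how far the bond changes have come at the transition state, 29% on average (under 40% early, over 60% late), the transition state is early; the per cent of the stretch says where it lies on the way, which is another measure. The path has a single stage.

Past the top of the climb, what do N7-C1 and N8-C6 look like? At 50% of the stretch of the path in which the bonds change the electronic energy at B3LYP-D3(BJ)/def2-SVP in the gas phase is 14.2 kcal/mol above the complex of the two partners, with N7-C1 at 1.99 Å (bond order 0.52), N8-C6 at 2.12 Å (0.42). The point at 50% of that stretch is not the path's end: its energy stands 63.1 kcal/mol above the minimum at the product end of the path. The step has a -48.9 kcal/mol reaction energy in electronic energy between the minima at the two ends of the path at B3LYP-D3(BJ)/def2-SVP in the gas phase.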